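The bonds to make in `[CH:4]#[N+:1][O-:5].C/[N:2]=[CH:8]/CC(F)(F)F>>C[N:2]1[CH:4]=[N:1][O:5][C@@H:8]1CC(F)(F)F` are C4-N2 and O5-C8. As drawn, from left to right, this step is a 1,3-dipolar cycloaddition of a nitrile oxide to an imine. The nitrile oxide `[CH:4]#[N+:1][O-:5]` carries one hydrogen on C4, and C4 is triply bonded to N1. N1 holds the formal positive charge, and O5, bound to N1, holds the formal negative one. The imine `C/[N:2]=[CH:8]/CC(F)(F)F` has a methyl group on N2. Its C8 bears one hydrogen and a methylene group, and that methylene group carries a trifluoromethyl group. C4 takes N2 as a new partner, and O5 takes C8 as a new partner. N2-C8 drops to a single bond. C4-N1, triple in the nitrile oxide, is a double bond in the product `C[N:2]1[CH:4]=[N:1][O:5][C@@H:8]1CC(F)(F)F`, and the formal charges on N1 and O5 are gone there. The product is a ring of five atoms, running N2, C4, N1, O5, C8. N2 now has three carbon neighbours: the methyl carbon, C4 and C8. C8 carries O5, N2, its hydrogen and the methylene group, and it is drawn as a stereocentre of one defined configuration.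

All barriers rest on electronic energies from B3LYP-D3(BJ)/def2-SVP; the geometries are those optimised in the gas phase, and a solvent model enters by single-point energies on them; as its zero a barrier has the separated molecules. For this step the calculation gives a barrier of 9.0 kcal/mol in the gas phase and of 9.9 kcal/mol in a conductor-like polarizable continuum model of toluene; the shift with the change of medium is +0.9 kcal/mol. Taking the 73 counted steps of the class together, the barrier shifts by a median of +1.1 kcal/mol, in eight of ten steps by +0.4 kcal/mol to +1.7 kcal/mol; this step, itself counted, lies within that span. Should a further step of the class come up, the barrier in the conductor-like model of toluene is estimated as the one in the gas phase plus 1.1 kcal/mol, the margin being 0.7 kcal/mol, the farthest that the span runs from its median; the margin tells how well the one medium's barrier can stand in for the other's, nothing on the continuum model's accuracy; at 0.7 kcal/mol the margin is over half of the median's 1.1 kcal/mol: the rule says which way the barrier shifts rather than how far. With this step's own numbers the rule reads 9.0 kcal/mol plus 1.1 kcal/mol, or 10.1 kcal/mol; the calculation in the conductor-like model of toluene gives 9.9 kcal/mol, a distance of 0.2 kcal/mol, inside the margin; without the 1.1 kcal/mol of the rule the gap is 0.9 kcal/mol.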